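In `C[SiH2:6][CH2:8]/[CH:5]=[CH:4]/c1ccccc1Cl>>C[SiH2:6][C@@H:4](c1ccccc1Cl)[CH:5]=[CH2:8]`, the new bond Si6-C4 forms and Si6-C8 breaks. The drawing also moves the double bond: C5-C4 drops to a single bond, and C8-C5 rises to a double bond. C4 carries the chlorophenyl ring. Silicon keeps its methyl group and moves from C8 to C4. As drawn, from left to right, this step is a 1,3-silyl shift of an allylsilane.

Now what is open. How high is the saddle point of this step? How does that height change from one kind of energy to the next? From which minimum am I counting?

I settle the terms now. The level is ωB97M-V/def2-TZVP//B3LYP-D3(BJ)/def2-SVP in the gas phase and the energies are given in electronic energy, unless something else is named; a barrier is counted from the reactant at its lowest located minimum. Starting from the bare electronic energy, the calculation gives a 47.9 kcal/mol barrier in electronic energy above the reactant at its lowest located minimum at ωB97M-V/def2-TZVP//B3LYP-D3(BJ)/def2-SVP in the gas phase.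

Zero-point energy is the next term, and with it I write a 46.8 kcal/mol barrier in electronic energy with zero-point energy above the reactant at its lowest located minimum at ωB97M-V/def2-TZVP//B3LYP-D3(BJ)/def2-SVP in the gas phase. Going from electronic energy to electronic energy with zero-point energy at B3LYP-D3(BJ)/def2-SVP in the gas phase lowers the barrier, counted from the reactant at its lowest located minimum, by 1.1 kcal/mol.

The enthalpy of activation is the enthalpy of the saddle point minus the enthalpy of the reactant. In enthalpy I arrive at a 46.5 kcal/mol barrier in enthalpy above the reactant at its lowest located minimum at ωB97M-V/def2-TZVP//B3LYP-D3(BJ)/def2-SVP in the gas phase. Going from electronic energy to enthalpy at B3LYP-D3(BJ)/def2-SVP in the gas phase lowers the barrier, counted from the reactant at its lowest located minimum, by 1.4 kcal/mol.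

Harmonic free energy brings me to a 47.8 kcal/mol barrier in free energy (harmonic, 1 atm) above the reactant at its lowest located minimum at ωB97M-V/def2-TZVP//B3LYP-D3(BJ)/def2-SVP in the gas phase. Going from electronic energy to free energy (harmonic, 1 atm) at B3LYP-D3(BJ)/def2-SVP in the gas phase moves the barrier, counted from the reactant at its lowest located minimum, by 0.1 kcal/mol, which counts as about the same.

Now I treat the low modes after Grimme, and I reach a 47.4 kcal/mol barrier in free energy (low modes after Grimme, 1 atm) above the reactant at its lowest located minimum at ωB97M-V/def2-TZVP//B3LYP-D3(BJ)/def2-SVP in the gas phase. Going from electronic energy to free energy (low modes after Grimme, 1 atm) at B3LYP-D3(BJ)/def2-SVP in the gas phase moves the barrier, counted from the reactant at its lowest located minimum, by 0.5 kcal/mol, which counts as about the same.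

Then comes the standard state. In the harmonic treatment I note a 47.8 kcal/mol barrier in free energy (harmonic, 1 M) above the reactant at its lowest located minimum at ωB97M-V/def2-TZVP//B3LYP-D3(BJ)/def2-SVP in the gas phase. With the low modes after Grimme I note a 47.4 kcal/mol barrier in free energy (low modes after Grimme, 1 M) above the reactant at its lowest located minimum at ωB97M-V/def2-TZVP//B3LYP-D3(BJ)/def2-SVP in the gas phase.

Now the zero. One molecule goes in. The minimum at the reactant end of the path is a starting point of its own, and from there I count a 47.9 kcal/mol barrier in electronic energy above the minimum at the reactant end of the path at ωB97M-V/def2-TZVP//B3LYP-D3(BJ)/def2-SVP in the gas phase.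

Where does the step lead? The step ends with a reaction energy in electronic energy between the minima at the two ends of the path at B3LYP-D3(BJ)/def2-SVP in the gas phase that comes to 5.4 kcal/mol. My final term is a reaction energy in electronic energy between the minima at the two ends of the path at ωB97M-V/def2-TZVP//B3LYP-D3(BJ)/def2-SVP in the gas phase that comes to 4.1 kcal/mol.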